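On seeing `[N-:7]=[N+:1]=[O:3].COC(OC)[C:9]1=[CH:5]CCC1>>COC(OC)[C@@:9]12CCC[C@@H:5]1[N:7]=[N:1][O:3]2`, the forecaster reasoned that the nitrogen-oxygen dipole would add across the ring double bond of the substituted cyclopentene. The step drawn here, read from left to right, is a 1,3-dipolar cycloaddition of nitrous oxide to an alkene. Partner A is `[N-:7]=[N+:1]=[O:3]`, which bears N1, O3 and N7, and partner B is `COC(OC)[C:9]1=[CH:5]CCC1`, which bears C5 and C9. Read off the drawing, O3 and N7 are the two ends of partner A, with N1 between them. In partner B, C5 and C9 are joined by the double bond of a five-membered carbon ring; C9 carries the dimethoxymethyl group, and C5 carries a hydrogen. Two bonds form: O3-C9 and N7-C5. They close a new five-membered ring of O3, N1, N7, C5 and C9, which shares C9-C5 with the carbon ring. C9-C5 drops to a single bond, and O3-N1 drops to a single bond as well.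

What should such a pair do? The forecaster judged this dipole a sluggish one. The forecaster took N7 to be only weakly nucleophilic and O3 to be a weak electrophilic terminus, but probably had the ends reversed: in nitrous oxide the oxygen is usually the nucleophilic end and the terminal nitrogen the electrophilic one. The barrier should reflect that sluggishness. The forecaster judged the alkene a roughly ordinary cycloalkene. The forecaster reasoned that the energy gain on closing the ring would be moderate, since a strong nitrogen-oxygen double bond would be traded for two ordinary single bonds at the cost of the carbon-carbon pi bond. The forecaster expected the two forming bonds to be unequal at the transition state. N7-C5 should be clearly shorter, since it would join what the forecaster probably mistook for the better nucleophilic end of the dipole to the open carbon C5. O3-C9 should stay noticeably longer, since it would reach the substituted carbon C9. With that barrier and that moderate energy gain, the transition state should sit midway along the path.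

The path runs in one stage, through a saddle point with a single imaginary frequency of 445i cm-1. At that point the reacting atoms form a ring of five atoms. Its nitrogen-carbon side has N7-C5 at 2.01 Å at the transition state. The forecast of 2.08 Å for N7-C5 was 0.07 Å too long, which counts as a hit. Its oxygen-carbon side has O3-C9 at 2.13 Å. The forecast of 2.38 Å for O3-C9 was 0.25 Å too long. The closed ring of the product has N7-C5 at 1.47 Å at the product end of the path and O3-C9 at 1.45 Å.

Distances alone leave open how much bonding has developed at the saddle point. Charges are IAO charges and bond orders are Wiberg bond orders in the IAO basis, at B3LYP-D3(BJ)/def2-SVP. The two new links show N7-C5 with a bond order of 0.43 at the transition state and O3-C9 with a bond order of 0.29. Inside the two partners, the old bonds stand as O3-N1 with a bond order of 1.39, C9-C5 with a bond order of 1.44 and N7-N1 with a bond order of 2.09. Measured against the whole path, N7-C5 stands at 44% of its change in bond order, and O3-C9 stands at 32% of its change in bond order. The two forming bonds have made 38% of their change in bond order on average. On where the saddle point lies along the path, the blind forecast that the transition state would be central does not hold: the saddle point is early.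

The energies come next. Unless something else is named, barriers are counted from the complex of the two partners and given in electronic energy, in the gas phase, at PBE0-D3(BJ)/def2-TZVP//B3LYP-D3(BJ)/def2-SVP. The frontier orbitals of the separate molecules are the first to consider: partner A has the HOMO of partner A at -9.4 eV at B3LYP-D3(BJ)/def2-SVP and the LUMO of partner A at -0.5 eV at B3LYP-D3(BJ)/def2-SVP. Partner B has the HOMO of partner B at -6.5 eV at B3LYP-D3(BJ)/def2-SVP and the LUMO of partner B at 0.4 eV at B3LYP-D3(BJ)/def2-SVP. Between the two molecules, the gap from the HOMO of partner A to the LUMO of partner B at B3LYP-D3(BJ)/def2-SVP, 9.7 eV, is larger than the gap from the HOMO of partner B to the LUMO of partner A at B3LYP-D3(BJ)/def2-SVP, 6.0 eV. As for the electrons at the saddle point, partner B has given up 0.18 e of charge at the transition state, and partner A has taken up 0.18 e of charge at the transition state.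

Reaching this geometry costs each partner energy. The electronic distortion energy of partner A at B3LYP-D3(BJ)/def2-SVP in the gas phase, 33.7 kcal/mol, is larger than that of partner B, 8.5 kcal/mol. Against that cost stands an electronic interaction energy of -22.5 kcal/mol between the two distorted partners at the transition state at B3LYP-D3(BJ)/def2-SVP in the gas phase. The 33.7 kcal/mol of electronic energy to distort partner A, the 8.5 kcal/mol of electronic energy to distort partner B and the electronic interaction energy of -22.5 kcal/mol between them add up to the barrier of 19.7 kcal/mol in electronic energy above the separated molecules at B3LYP-D3(BJ)/def2-SVP in the gas phase. For the step as a whole, the calculation gives a reaction energy that comes to -10.2 kcal/mol in electronic energy between the minima at the two ends of the path at PBE0-D3(BJ)/def2-TZVP//B3LYP-D3(BJ)/def2-SVP in the gas phase. The climb to the saddle point comes out as a 27.3 kcal/mol barrier in electronic energy above the complex of the two partners at PBE0-D3(BJ)/def2-TZVP//B3LYP-D3(BJ)/def2-SVP in the gas phase. The blind forecast of 27.0 kcal/mol for the barrier in electronic energy above the complex of the two partners at PBE0-D3(BJ)/def2-TZVP//B3LYP-D3(BJ)/def2-SVP in the gas phase was 0.3 kcal/mol too low, which counts as a hit.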